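How does this sulfine add to the trifluoromethyl alkyne, and where on the way is the top of the climb?

Let us take it slowly and start with the groups on the reacting atoms, in the step as drawn: `CC(C)(C)/[C:8](C)=[S+:2]/[O-:5].FC(F)(F)[C:6]#[CH:1]>>CC(C)(C)[C@@:8]1(C)[S:2][O:5][C:6](C(F)(F)F)=[CH:1]1`. C8 carries a methyl group and a tert-butyl group, and a double bond joins it to S2. S2 bears a formal positive charge and is joined to O5, which bears a formal negative charge. The three atoms C8, S2 and O5 form a chain, with carbon at one end and oxygen at the other. On the partner, a triple bond joins C6 and C1. C6 carries the trifluoromethyl group, and C1 carries a hydrogen atom.

As drawn, from left to right, this step is a 1,3-dipolar cycloaddition of a sulfine (a thiocarbonyl oxide) to an alkyne.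

Now compare the two sides of the arrow. Two bonds form: C8-C1 and O5-C6. C8-S2 drops to a single bond, and C1-C6 drops to a double bond. Walk round the drawn product and you pass C8, S2, O5, C6 and C1, and then you are back at C8. The product as drawn therefore holds a five-membered ring. In that ring C6 bears the trifluoromethyl group and is bonded to O5, C1 bears the hydrogen, and C8 still holds the methyl group and the tert-butyl group.

The structures leave some questions open. Where on the path does the transition state lie? How high is it? How many stages does the path have? Do the two new bonds change together or one after the other?

To follow the path we need two conventions. For the energies, barriers are counted from the complex of the two partners; unless something else is named they are given in electronic energy, in the gas phase, at B3LYP-D3(BJ)/def2-SVP. For the bonds, by bond order is meant the Wiberg bond order in the IAO basis.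

Now to the molecule on the path. Keep your eye on two gaps: the one between C8 and C1 and the one between O5 and C6. At 3% of the stretch of the path in which the bonds change the electronic energy at B3LYP-D3(BJ)/def2-SVP in the gas phase is 10.2 kcal/mol above the complex of the two partners, with C8-C1 at 2.66 Å (bond order 0.06), O5-C6 at 2.47 Å (0.07).

Where, then, is the top of the climb? The transition state lies at 39% of the stretch of the path in which the bonds change. Judged by how far the bond changes have come, the transition state is early. The climb to that point comes out as a barrier in electronic energy above the complex of the two partners at B3LYP-D3(BJ)/def2-SVP in the gas phase that comes to 18.1 kcal/mol. Beside it stands a barrier in electronic energy above the complex of the two partners at ωB97M-V/def2-TZVP//B3LYP-D3(BJ)/def2-SVP in the gas phase that comes to 25.2 kcal/mol.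

And how many stages are there? The path has a single stage.

Next, take the two new bonds, each on its own. How do they compare along the stretch? C8-C1 reaches half of its change at 52% of the stretch of the path in which the bonds change, and O5-C6 reaches half of its change at 55% of that stretch.

Now go past the saddle point and look once again at the same two gaps. At 96% of the stretch of the path in which the bonds change the electronic energy at B3LYP-D3(BJ)/def2-SVP in the gas phase is 32.6 kcal/mol below the complex of the two partners, with C8-C1 at 1.69 Å (bond order 0.94), O5-C6 at 1.41 Å (1.01). The point at 96% of that stretch is not the path's end: its energy stands 26.1 kcal/mol above the minimum at the product end of the path. The step as a whole has a -58.7 kcal/mol reaction energy in electronic energy between the minima at the two ends of the path at B3LYP-D3(BJ)/def2-SVP in the gas phase. A basis as small as def2-SVP describes oxidised sulfur poorly. This step's reaction energy is better taken from ωB97M-V/def2-TZVP, which on the same geometries gives -50.1 kcal/mol.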